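The bonds to be made and changed can be read from the labels of `CC(=O)[N-:7]/[N+:6](C)=[N:8]/C.C1COC([C:5]#[CH:2])O1>>CC(=O)[N:7]1[N:6](C)[N:8](C)[CH:2]=[C:5]1C1OCCO1`. N8-C2 forms between the nitrogen at one end of the three-nitrogen chain, which carries a methyl group, and the alkyne carbon that carries hydrogen. N7-C5 forms between the nitrogen that bears the acetyl group and the alkyne carbon that bears the ring with two oxygens. No bond breaks in the drawing: N8-N6, double in the reactant, drops to a single bond, and C2-C5, triple in the reactant, is a double bond in the product. N6 carries a formal positive charge and N7 a formal negative one; the product, with N7, N6, N8, C2 and C5 in a five-membered ring, carries neither. The acetyl group stays on N7, the methyl groups stay on N6 and N8, and the hydrogen stays on C2.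

The step drawn here, read from left to right, is a 1,3-dipolar cycloaddition of an azimine to an alkyne.

The saddle point of this step and the minima on both sides were optimised at B3LYP-D3(BJ)/def2-SVP in the gas phase. Two other levels, B3LYP-D3(BJ)/def2-TZVP and ωB97X-D/def2-TZVP, enter as single points on those geometries. By how much does each of these two levels shift the barrier? How high is the barrier at each of the three levels? And what reaction energy does each one give for the closing of the ring?

Barriers are counted from the complex of the two partners; unless something else is named they are given in electronic energy, in the gas phase, at B3LYP-D3(BJ)/def2-SVP. The first change is of basis set alone: going from B3LYP-D3(BJ)/def2-SVP to B3LYP-D3(BJ)/def2-TZVP//B3LYP-D3(BJ)/def2-SVP, in electronic energy in the gas phase, raises the barrier, counted from the complex of the two partners, by 2.4 kcal/mol. The second change is of functional and basis set at once: going from B3LYP-D3(BJ)/def2-SVP to ωB97X-D/def2-TZVP//B3LYP-D3(BJ)/def2-SVP, in electronic energy in the gas phase, raises the barrier, counted from the complex of the two partners, by 5.3 kcal/mol.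

The barriers themselves complete the account of the saddle point: the barrier in electronic energy above the complex of the two partners in the gas phase, always with the saddle point and the minima on both sides as optimised at B3LYP-D3(BJ)/def2-SVP, comes to 16.3 kcal/mol at B3LYP-D3(BJ)/def2-SVP, 18.8 kcal/mol at B3LYP-D3(BJ)/def2-TZVP and 21.7 kcal/mol at ωB97X-D/def2-TZVP.

The two ends of the path come next: how far apart in energy do they lie? The level of the geometry gives a -50.0 kcal/mol reaction energy in electronic energy between the minima at the two ends of the path at B3LYP-D3(BJ)/def2-SVP in the gas phase. The first single point returns a -42.6 kcal/mol reaction energy in electronic energy between the minima at the two ends of the path at B3LYP-D3(BJ)/def2-TZVP//B3LYP-D3(BJ)/def2-SVP in the gas phase. The second single point returns a -49.5 kcal/mol reaction energy in electronic energy between the minima at the two ends of the path at ωB97X-D/def2-TZVP//B3LYP-D3(BJ)/def2-SVP in the gas phase.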